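Which bonds have to be made, and which broken, in `Cc1ccc([C:5]#[N+:1][CH2-:2])cc1.CN(C)[C:6]#[N:3]>>Cc1ccc([C:5]2=[N:1][CH2:2][N:3]=[C:6]2N(C)C)cc1`? As drawn, from left to right, this step is a 1,3-dipolar cycloaddition of a nitrile ylide to a cyano group. Two bonds have to be made, C5-C6 and C2-N3, and none is drawn as breaking.

What are the two molecules? One is built on a chain of three atoms: C5, N1 and C2. C5 carries a tolyl ring, with the ring's methyl group para to the point of attachment, and is triply bonded to N1. N1 bears the formal positive charge and is singly bonded to C2, a methylene end that bears the formal negative charge. The other molecule is a nitrile whose carbon, C6, carries a dimethylamino group and is triply bonded to N3, a terminal nitrogen.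

Which end meets which? You pair C5, with its tolyl ring, with C6, with its dimethylamino group: that is the new bond C5-C6. The methylene end C2 meets N3, and C2-N3 closes the ring.

What do you get? A neutral five-membered ring of C5, N1, C2, N3 and C6, with both formal charges gone. C5 has a double bond to N1, C6 has a double bond to N3, and C2 is a methylene group between the two ring nitrogens.

On geometries from B3LYP-D3(BJ)/def2-SVP throughout: electronic energies in the gas phase, with barriers from the separated molecules. Between B3LYP/def2-SVP and B3LYP-D3(BJ)/def2-SVP this step's barrier moves by -7.7 kcal/mol: from 13.1 kcal/mol to 5.4 kcal/mol. The median move among 34 steps of its class computed alike is -6.2 kcal/mol; the middle eight tenths reach from -8.2 kcal/mol to -5.1 kcal/mol: this step lies inside that span. Take the barrier at B3LYP/def2-SVP of a next step computed alike and add the median of its class; the barrier at B3LYP-D3(BJ)/def2-SVP should lie within 2.0 kcal/mol of that: it held in eight of ten or more of these steps. If nothing is added, this step's barrier at B3LYP/def2-SVP is 7.7 kcal/mol off the one at B3LYP-D3(BJ)/def2-SVP; with the median added the sum reads 6.9 kcal/mol and misses by 1.5 kcal/mol: within the allowance. None of the 34 steps counted is this step.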